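Read from the structures, the step is `c1csc(-c2nn(CCC(C)C)c(=O)[c:2]([c:4]2[O-:9])C2Nc3ccccc3S(N=2)(=O)=O)c1.C=C[CH2:6][Br:3]>>c1([c:2]([c:4](c(nn1CCC(C)C)-c1cccs1)[O:9][CH2:6]C=C)C1=NS(=O)(c2ccccc2N1)=O)=O.[Br-:3]`. In the substrate, O9 carries the formal negative charge and stands on C4 of a six-membered ring that contains two adjacent nitrogens. One ring neighbour of C4 bears a thiophene ring; the other, C2, bears a fused bicyclic group with a sulfonyl unit and stands next to the ring carbonyl. In the allyl bromide, C6 is a methylene carbon that carries Br3 and a vinyl group. Between the two sides, the O9-C6 bond forms, the C6-Br3 bond breaks, and Br3 appears as bromide. In kind, the step is an SN2 attack on an alkyl halide by an aryloxide. How high is the saddle point of this step, and which number deserves the name of barrier? What does the kind of energy do to that number, and from which zero is it counted? Every energy below belongs to the setting: gas-phase electronic energy, with barriers counted from the separated molecules, unless noted. The origin of both geometries and energies is OrbMol v2 (a neural network potential). The step carries a barrier of 15.9 kcal/mol, in electronic energy, above the separated molecules. The next kind of energy on hand is free energy. The treatment of low modes after Grimme gives each vibration an entropy between that of a harmonic oscillator and that of a free rotor, closer to the rotor the softer the vibration, while zero-point energy and enthalpy stay harmonic. With this treatment, the barrier measured from the separate molecules climbs by 14.0 kcal/mol when free energy (1 atm, 298 K, Grimme's treatment of low modes) takes the place of electronic energy. The step then carries a barrier of 29.9 kcal/mol, in free energy, above the isolated molecules. Two molecules react here, which leaves the zero open as well: the count can begin with the partners apart or with the partners in contact. The electronic barrier is 12.1 kcal/mol higher from the partners' complex than from the separate molecules. Counted in that second way, the step carries a barrier of 28.0 kcal/mol, in electronic energy, above the complex of the two partners. Beside this number stands a barrier of 28.7 kcal/mol, in free energy, above the complex of both partners. The path started from one starting conformer. The potential was trained to match ωB97M-V/def2-TZVPD.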